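The forecaster could see the structures of this step and the bonds that change. It could see no number of the calculation. The step is drawn as `C[C@H:1]1[C:7](=[O:5])[CH2:8][CH:6]=[C:2]1c1ccc(Br)cc1>>C/[CH:1]=[C:2](/c1ccc(Br)cc1)[CH:6]=[CH2:8].[C-:7]#[O+:5]`. The step drawn here, read from left to right, is a cheletropic loss of carbon monoxide from a cyclic ketone to a diene.

The reactant `C[C@H:1]1[C:7](=[O:5])[CH2:8][CH:6]=[C:2]1c1ccc(Br)cc1` holds a five-membered ring of C1, C2, C6, C8 and C7. C7 carries the carbonyl oxygen O5 and is joined to C1 and C8 in the ring. C1 bears a methyl group and one hydrogen. C2 bears a para-bromophenyl group and is joined to C6 by the ring double bond. C8 is a methylene carbon between C6 and C7. Two bonds break, C1-C7 and C8-C7, and C7 leaves with O5 as carbon monoxide, `[C-]#[O+]`. In the other product, `[CH2:8]=[CH:6]/[C:2](=[CH:1]\C)c1ccc(Br)cc1`, C1-C2 rises to a double bond, C6-C8 rises to a double bond and C2-C6 drops to a single bond, while in the carbon monoxide C7-O5 rises to a triple bond.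

From these structures the forecaster reasoned that both bonds to C7 would break in one event. It thought the four-carbon piece would relax into a conjugated diene during that event. The forecaster judged that stretching two strong sigma bonds at once would be costly, and that the developing conjugation would repay this cost only in part. The aryl group on C2 and the methyl group on C1 should stabilise the incipient diene and the loosened termini. The barrier should therefore lie somewhat below that of the unsubstituted parent ring.

The forecaster argued that the two breaking bonds would differ at the transition state. It reasoned that C1 would become the better stabilised terminus because it would be a secondary carbon carrying the methyl group. C1-C7 should therefore be the longer of the two bonds. The forecaster assumed that the bond from the unsubstituted C8 would stay the shorter one. The stretched bonds should still be far from severed at the saddle point. The diene should be only partly planarised there. The forecaster concluded that the transition state would be central.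

The calculation takes up these questions in turn, beginning with the shape of the path. The path has a single stage. The level is ωB97M-V/def2-TZVP//B3LYP-D3(BJ)/def2-SVP in the gas phase and the energies are given in electronic energy, unless something else is named; a barrier is counted from the minimum at the reactant end of the path. How high is the climb from the ketone? With the saddle point and the minima on both sides kept as optimised at B3LYP-D3(BJ)/def2-SVP, the barrier in electronic energy above the minimum at the reactant end of the path in the gas phase comes to 56.9 kcal/mol at B3LYP-D3(BJ)/def2-SVP, 55.8 kcal/mol at B3LYP/6-31G(d), 55.0 kcal/mol at B3LYP-D3(BJ)/6-31G(d), 57.2 kcal/mol at M06-2X/def2-TZVP and 59.5 kcal/mol at ωB97M-V/def2-TZVP. The blind forecast of 47.0 kcal/mol for the barrier in electronic energy above the minimum at the reactant end of the path at ωB97M-V/def2-TZVP//B3LYP-D3(BJ)/def2-SVP in the gas phase was 12.5 kcal/mol too low. The path as a whole carries a 25.1 kcal/mol reaction energy in electronic energy between the minima at the two ends of the path at ωB97M-V/def2-TZVP//B3LYP-D3(BJ)/def2-SVP in the gas phase.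

Now the geometry. The two bonds to the carbonyl carbon start as C1-C7 measuring 1.54 Å at the reactant end of the path and C8-C7 measuring 1.53 Å. Next comes C1-C7 measuring 2.02 Å at the transition state. The forecast of 2.25 Å for C1-C7 was 0.23 Å too long. The partner bond stands as C8-C7 measuring 2.26 Å. The forecast of 2.05 Å for C8-C7 was 0.21 Å too short.

Which bonds carry the change at the saddle point? Charges are IAO charges and bond orders are Wiberg bond orders in the IAO basis, at B3LYP-D3(BJ)/def2-SVP. The two breaking bonds appear as C1-C7 with a bond order of 0.45 at the transition state and C8-C7 with a bond order of 0.33. Along the carbon chain of the diene the structure has C1-C2 with a bond order of 1.30, C6-C8 with a bond order of 1.49 and C2-C6 with a bond order of 1.36. The departing carbonyl group has C7-O5 with a bond order of 2.25.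

Charges on the three carbons of the breaking bonds come next. The carbonyl carbon appears as C7 with a charge of 0.39 e at the reactant end of the path and then as C7 with a charge of 0.20 e at the transition state. The methyl-bearing end appears as C1 with a charge of -0.15 e at the reactant end of the path and then as C1 with a charge of -0.10 e at the transition state. The methylene end appears as C8 with a charge of -0.30 e at the reactant end of the path and then as C8 with a charge of -0.28 e at the transition state.

How far has the step come at its transition state? C1-C7 has made 53% of its change in bond order, and C8-C7 has made 66% of its change in bond order. On average the two breaking bonds stand at 59% of their change in bond order, and the step shows a synchronicity of 0.89 at the transition state. The blind forecast that the transition state would be central holds: the transition state is central.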